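We put the reaction on the board: `[C@@]12([C@H]3[C@H](O)C(=O)[C@@H]4C[C@@](CC[C@@]4(C)[C@@]3(OC1=O)CCC2)([CH:2]=[CH2:7])C)C.[N+:3]([O-:6])#[C:5]C1CCCCC1>>C1CCC(CC1)[C:5]1=[N:3][O:6][C@@H:2]([CH2:7]1)[C@]1(C)CC[C@@]2([C@H](C(=O)[C@@H](O)[C@H]3[C@]42OC([C@]3(CCC4)C)=O)C1)C`. In the substrate, C2 is the internal vinyl carbon, bonded to a ring carbon that also carries a methyl group. C7 is the terminal methylene carbon. In the cyclohexyl nitrile oxide, C5 bears the cyclohexyl group, N3 carries a formal plus charge and O6 a formal minus charge.

The drawing shows a cycloaddition of a nitrile oxide to a terminal alkene.

Comparing the two sides, we see that C7-C5 forms and C2-O6 forms. C7-C2 drops to a single bond, and C5-N3 drops from a triple to a double bond.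

Let us hear what a forecaster made of these structures. The forecaster was given the drawings, the changing bonds, the method and what was asked, and no number. The forecaster reasoned that the overlap between C5 and the terminal C7 should be good and undemanding. It expected C2-O6 to be clearly longer than C7-C5 at the saddle point. The forecaster argued that the fully substituted carbon beside C2 should stretch the oxygen contact. For the barrier, the forecaster assumed a reactive dipole. The forecaster reasoned that the alkene should gain no conjugative stabilisation at the transition state. It expected bending of the dipole to be the main cost. The forecaster thought that the alkyl group on the alkene and contact with the cyclohexyl group would lower the electronic energy. The neural network potential OrbMol v2 produced energies and geometries. The potential mimics ωB97M-V with def2-TZVPD. A small network taught on related steps at the potential's target DFT level corrected both geometries and energies.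

Now we turn to the saddle point itself. The computed structure has C7-C5 at 2.17 Å and C2-O6 at 2.31 Å in the transition state. The guess of 2.22 Å for C7-C5 was 0.05 Å too long. The guess of 2.40 Å for C2-O6 was 0.09 Å too long. Set beside these, the new bonds in the product show C7-C5 at 1.51 Å at the path's end and a C2-O6 distance of 1.45 Å at the path's product end.

How far has each bond changed at the transition state? For this question, GFN2-xTB yielded the Wiberg bond orders and the charges. Among the new bonds we read a C7-C5 bond order of 0.27 at the transition state and a C2-O6 bond order of 0.18. The bonds within the two partners show a C7-C2 bond order of 1.69, a C5-N3 bond order of 2.11 and an N3-O6 bond order of 1.34.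

Which partner gives electrons? The substrate has given up electron density at the saddle point, and the cyclohexyl nitrile oxide has taken up electron density at the saddle point.

We come to the height of the step. The zero is the isolated molecules, in gas-phase electronic energy. The calculation yields a 10.5 kcal/mol barrier. The blind forecast of 12.0 kcal/mol for the barrier came out 1.5 kcal/mol too high. For the two sides of the step we write down a -51.3 kcal/mol reaction energy, between the isolated, relaxed molecules of both sides. The path began from one initial conformer.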